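Question: for `C[C:7]#[CH:1].CCO[BH:6]OCC>>CCO[B:6](OCC)[C:7](C)=[CH2:1]`, which bonds change, how far has each come at the transition state, and how high is the barrier?

In the drawing, C7 carries a methyl group and C1 carries one hydrogen, and these two carbons share the triple bond. B6 carries two ethoxy groups as well as H6. Partner A is `[CH:1]#[C:7]C`, which bears C1 and C7, and partner B is `CCO[BH:6]OCC`, which bears H6 and B6. As drawn, from left to right, this step is a hydroboration of an alkyne by a free monomeric borane, boron and hydrogen adding to one side over four centres. Two bonds form, C7-B6 and C1-H6, and B6-H6 breaks, while the triple bond C7-C1 drops to a double bond.

What do the three reacting bonds look like at the saddle point? The optimised structure has C7-B6 at 1.77 Å and C1-H6 at 1.67 Å and B6-H6 at 1.28 Å at the transition state. The path starts with B6-H6 measuring 1.21 Å at the reactant end of the path. The two new bonds settle at C7-B6 measuring 1.58 Å at the product end of the path and C1-H6 measuring 1.09 Å. Which motion carries the system across? The structure has a single imaginary frequency of 668i cm-1, and C1-H6 makes up 81% of the stretching of the three forming and breaking bonds in the imaginary mode.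

How far has each bond come? The charges are IAO charges and the bond orders are of Wiberg's kind, in the IAO basis, at B3LYP-D3(BJ)/def2-SVP. For the new bonds, C7-B6 has made 56% of its change in bond order at the transition state, while C1-H6 has made 21% of its change in bond order. For the breaking bond, B6-H6 has made 30% of its change in bond order. At the transition state, C7-B6 is further along than C1-H6, because the bond order of C7-B6 at the transition state, 0.54, is larger than that of C1-H6, 0.20. The three forming and breaking bonds have made 36% of their change in bond order on average at the transition state, and the saddle point is early. Along the path the bonds change in one stage.

Which partner gives electrons on the way there? In the calculation, partner A has given up 0.19 e of charge at the transition state, and partner B has taken up 0.19 e of charge at the transition state.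

How high is the barrier? Here the level is ωB97M-V/def2-TZVP//B3LYP-D3(BJ)/def2-SVP in the gas phase, energies are told in electronic energy and a barrier is measured from the complex of the two partners, save where something else is named. The calculation gives a 39.3 kcal/mol barrier in electronic energy above the complex of the two partners at ωB97M-V/def2-TZVP//B3LYP-D3(BJ)/def2-SVP in the gas phase.

What does bending each partner into shape cost? Here the electronic distortion energy of partner A at B3LYP-D3(BJ)/def2-SVP in the gas phase, 9.5 kcal/mol, is smaller than that of partner B, 32.4 kcal/mol.

Where does the step end? It closes with a reaction energy of -39.2 kcal/mol in electronic energy between the minima at the two ends of the path at ωB97M-V/def2-TZVP//B3LYP-D3(BJ)/def2-SVP in the gas phase.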